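How high is the barrier when this nitrile oxide adds to this unsaturated aldehyde, and how far does that figure differ from one setting of the calculation to another?

Let us start with the drawing: `Fc1ccc([C:8]#[N+:7][O-:5])cc1.C[C:9](C=O)=[CH2:1]>>C[C@@:9]1(C=O)[C:8](c2ccc(F)cc2)=[N:7][O:5][CH2:1]1`. On the left stands the nitrile oxide. C8 carries a fluorophenyl group, with the fluorine at the ring position opposite C8, and it is joined by a triple bond to N7. N7 bears the formal positive charge, and O5, on the far side of N7, bears the formal negative charge. On the right stands the partner with the carbon-carbon double bond between C9 and C1. C9 carries a methyl group and an aldehyde group, and C1 is a plain methylene end with two hydrogens.

Now look at the right side of the arrow. The product holds a ring of five atoms, and walking round it you meet C9, C8, N7, O5 and C1. So the chain of three atoms from C8 to O5 has found a new partner at each of its ends: C8 is now bonded to C9, the carbon with the two substituents, and O5 is bonded to the methylene carbon C1. The fluorophenyl group remains on C8. C9 in the product is a stereocentre bearing the methyl group, the aldehyde group, C8 and C1. The carbon-oxygen double bond of the aldehyde group is drawn alike on both sides.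

The new bonds C8-C9 and O5-C1 arise in the same step. The transition state of that step has the reacting atoms in a ring of five atoms, and the aldehyde's carbonyl group lies s-trans to the reacting C9-C1 double bond.

No structure was relaxed in a solvent: each number there rests on single points at the gas-phase geometries and is set against the gas phase; energies are electronic, at B3LYP-D3(BJ)/def2-SVP, the barrier counted from the complex of the two partners; 0.5 kcal/mol or less counts as about the same. For this addition the calculation gives a barrier of 16.6 kcal/mol in the gas phase. C8 and O5 are the two ends of the chain that adds across C9 and C1. With the conductor-like model, acetonitrile lowers the barrier by 0.7 kcal/mol; toluene lowers it by 0.4 kcal/mol: the second counts as about the same as in the gas phase. The methyl group and the aldehyde group stay on C9 from reactant to product. With SMD, acetonitrile lowers the barrier by 0.7 kcal/mol; toluene raises it by 0.1 kcal/mol: the second counts as about the same as in the gas phase. Which of the two continuum models is used, the conductor-like one or SMD, moves the barrier by no more than 0.5 kcal/mol for either solvent. By charge is meant the IAO charge. The labelled atoms are C8, N7 and O5 of the nitrile oxide and C9 and C1 of its partner: at them C8-C9 and O5-C1 form, C8-N7 drops to a double bond and C9-C1 drops to a single bond. The labelled atoms bear 0.17 e less charge, whatever its sign, at the transition state than at the reactant end of the path. Of every 100 steps computed alike whose labelled atoms bear over 0.10 e less charge, signs aside, at the transition state, acetonitrile in the conductor-like model lowers the barrier in 31, leaves it about the same in 36 and raises it in 33: this step is one of the 31 with the lower barrier; in SMD acetonitrile lowers this step's barrier.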